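`O=[S:5](C1CC1)C1CC1.C[C:9](=[O:1])[O:8][OH:2]`

What does the barrier of the step below come to in two kinds of calculation, and what is to be allowed for on a next step of its class? The sulfur atom S5 of `O=S(C1CC1)C1CC1` carries two cyclopropyl rings and one double-bonded oxygen. In `C[C:9](=[O:1])[O:8][OH:2]`, O2 carries H2 and is bonded to O8, and O8 stands on C9, a carbon that also bears a methyl group and the double-bonded oxygen O1. The reaction as drawn is `O=[S:5](C1CC1)C1CC1.C[C:9](=[O:1])[O:8][OH:2]>>O=[S:5](C1CC1)(C1CC1)=[O:2].C[C:9]([OH:1])=[O:8]`. The step drawn here, read from left to right, is an oxidation of a sulfoxide to a sulfone by a peracid. The barrier is computed for the neutral sulfoxide and the neutral peracid in the gas phase, so it gives no rate, and this step alone does not show how a sulfoxide compares with its sulfide. On the sulfur side, S5-O2 forms and O2-O8 breaks, so the oxygen O2 leaves the peracid and joins the sulfur. On the peracid side, O2-H2 breaks and H2-O1 forms, which places the hydrogen on the former carbonyl oxygen. At the same carbon, O8-C9 rises to a double bond and C9-O1 drops to a single bond. S5 now bears a second double-bonded oxygen, O2, in `O=[S:5](=[O:2])(C1CC1)C1CC1`, and in `C[C:9](=[O:8])[OH:1]` O1 bears the former H2 while O8 is the carbonyl oxygen. Both barriers are electronic energies in the gas phase, counted from the separated molecules, on geometries from B3LYP-D3(BJ)/def2-SVP. This step's barrier reads 6.8 kcal/mol at B3LYP-D3(BJ)/def2-SVP and 17.5 kcal/mol at ωB97M-V/def2-TZVP, a move by +10.7 kcal/mol. The 44 steps of its class computed alike show +11.9 kcal/mol in the median for that change, eight of ten between +11.0 kcal/mol and +13.0 kcal/mol: this step lies under the lower end of that span. For a next step computed alike expect the barrier at ωB97M-V/def2-TZVP within 1.1 kcal/mol of its barrier at B3LYP-D3(BJ)/def2-SVP plus the class's median: in the class itself that held for eight of ten or more of the steps. Left as it stands, this step's 6.8 kcal/mol at B3LYP-D3(BJ)/def2-SVP lies 10.7 kcal/mol from its barrier at ωB97M-V/def2-TZVP; adding the median gives 18.7 kcal/mol and leaves 1.2 kcal/mol: outside the allowance. This step belongs to the 44 steps counted.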